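`C=C/[CH:5]=[CH:3]\[CH:4]=[CH:9]/[CH2:6]OC(C)(C)C>>C=C[CH2:5]/[CH:3]=[CH:4]\[CH:9]=[CH:6]\OC(C)(C)C`

`C=C/[CH:5]=[CH:3]\[CH:4]=[CH:9]/[CH2:6]c1ccc(F)cc1>>C=C[CH2:5]/[CH:3]=[CH:4]\[CH:9]=[CH:6]\c1ccc(F)cc1`

Read from left to right, both reactions drawn here are of one class: each is a [1,5]-sigmatropic hydrogen shift.

What stays the same in the tert-butoxy member and the 4-fluorophenyl member is the carbon chain: seven carbons in a row, starting at an unlabelled vinyl end and running through C5, C3, C4 and C9 to C6. Three double bonds alternate with single bonds along it: one at the vinyl end, one between C5 and C3, and one between C4 and C9. C6 is a saturated carbon carrying two hydrogens, one of them H6, and the group. In both reactions H6-C6 breaks and H6-C5 forms in the same step. C6-C9 rises to a double bond, C4-C3 rises to a double bond, C9-C4 drops to a single bond and C3-C5 drops to a single bond. The one group that is changed sits on C6, the carbon of the breaking bond. In the tert-butoxy member it is an oxygen bearing a tert-butyl group; in the 4-fluorophenyl member it is a benzene ring with fluorine para to the point of attachment. In each product C5 is a saturated carbon standing between the vinyl end and a pair of linked double bonds, C3 to C4 and C9 to C6, and the group stands on the double-bonded C6 at the end of the chain.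

Both members' barriers are counted from the reactant at its lowest located minimum; the level B3LYP-D3(BJ)/def2-SVP and the gas phase apply to every barrier here; no structure is optimised anew for the other kind of energy: geometries and harmonic frequencies are those of B3LYP-D3(BJ)/def2-SVP; a gap is called only where it is larger than 1.0 kcal/mol; for the free energies every molecule counts as an ideal gas at 1 atm and 298.15 K.

In electronic energy, the tert-butoxy member has a barrier of 33.3 kcal/mol and the 4-fluorophenyl member one of 35.9 kcal/mol; the gap is 2.6 kcal/mol, and the lower barrier is the tert-butoxy member's.

In free energy the barrier is 31.5 kcal/mol for the tert-butoxy member and 34.6 kcal/mol for the 4-fluorophenyl member, a gap of 3.1 kcal/mol with the tert-butoxy member as the lower.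

The change from electronic energy to free energy moves the tert-butoxy member's barrier by -1.8 kcal/mol and the 4-fluorophenyl member's by -1.3 kcal/mol; the gap between the two, counted as the 4-fluorophenyl member's barrier less the tert-butoxy member's, changes from +2.6 kcal/mol to +3.1 kcal/mol, by 0.5 kcal/mol.

For the 155 pairs counted in this class, which 114 reactions make up, a single barrier moves by a median of 1.7 kcal/mol, the gap of a pair by a median of 0.3 kcal/mol, signs left aside; eight of ten gaps stay within 0.7 kcal/mol; among the 61 pairs with a called gap in electronic energy the order is the same in free energy for 56, the other way round for none and too close to call for 5; this pair is one of those counted.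

With a further pair of the class in view, the estimate of the gap in free energy is the gap in electronic energy, to within 0.7 kcal/mol in eight cases of ten; a barrier by itself moves by 1.7 kcal/mol in the median, at least twice as far as a gap (0.3 kcal/mol); these numbers leave aside how near the harmonic treatment comes to the truth.

This pair's own move of the gap, 0.5 kcal/mol, lies within the 0.7 kcal/mol that covers eight cases of ten; the tert-butoxy member has the lower barrier in electronic energy and in free energy alike: the order holds.

How often such an estimate holds was counted on some computed cases of the class; for further cases it may hold less often.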